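`CC/[C:7]([CH2:4]C)=[O+:8]/[O-:3]>>CC/[C:7](=[CH:4]/C)[O:8][OH:3]`

`c1cc(C/[C:7](=[O+:8]/[O-:3])[CH2:4]c2ccncc2)ccn1>>c1cc(C/[C:7]([O:8][OH:3])=[CH:4]/c2ccncc2)ccn1`

As drawn, from left to right, either reaction is a 1,4-shift of a hydrogen from the syn alkyl group of a carbonyl oxide to its end oxygen.

Both reactions share the same working end. C7 is double-bonded to O8, O8 is bonded to the end oxygen O3, and C7 also holds C4, a carbon that carries the hydrogen H4. As drawn, O8 has the positive formal charge and O3 the negative one.

The methyl member starts from the carbonyl oxide of diethyl ketone. The 4-pyridyl member starts from the carbonyl oxide of a ketone with a 4-pyridyl group on the carbon at each side of C7.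

The bond changes are the same in both. The H4-O3 bond forms and the H4-C4 bond breaks. In the same step, C4-C7 rises to a double bond and C7-O8 drops to a single bond.

The one group that is changed sits directly on C4, an atom that loses a bond to H4. It is a methyl group in the methyl member and a 4-pyridyl group in the 4-pyridyl member, whose ring is attached through the carbon opposite its nitrogen. The same group also stands on the second arm of C7, one carbon away from C7, on a carbon with no bond change as drawn.

Each product is a hydroperoxide with no formal charges: an alkene carbon, C7, carries the chain of O8 and O3, and the former H4 now sits on O3.

Electronic energy and the level B3LYP-D3(BJ)/def2-SVP apply to every barrier here; which barrier is the lower is said only for gaps over 1.0 kcal/mol; the two barriers have the same kind of zero: the reactant at its lowest located minimum; the geometries come from the gas phase for both media.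

In the gas phase one finds a barrier of 18.8 kcal/mol for the methyl member and of 18.7 kcal/mol for the 4-pyridyl member; with 0.1 kcal/mol between the two, the barriers are too close to call.

The methyl member comes to a barrier of 22.6 kcal/mol in a conductor-like polarizable continuum model of acetonitrile, the 4-pyridyl member to one of 20.9 kcal/mol; between the two lies a gap of 1.7 kcal/mol, the 4-pyridyl member being the lower.

Going from the gas phase to the conductor-like model of acetonitrile, the barrier of the methyl member moves by +3.8 kcal/mol, that of the 4-pyridyl member by +2.2 kcal/mol; taken as the 4-pyridyl member's barrier less the methyl member's, the gap is -0.1 kcal/mol in the gas phase and -1.7 kcal/mol in the conductor-like model of acetonitrile, a move of 1.6 kcal/mol.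

Across 82 counted pairs of 38 reactions in this class, barriers move by 2.2 kcal/mol in the median, gaps by 0.9 kcal/mol, each taken without its sign; in eight of ten pairs the gap moves by 1.9 kcal/mol at most; of the 54 pairs whose gap is called in the gas phase, the order in the conductor-like model of acetonitrile is the same in 46, the reverse in 1 and too close to call in 7; the count takes in this pair too.

Where a further pair of the class comes in, the gap in the gas phase carries over to the conductor-like model of acetonitrile as it is, within 1.9 kcal/mol in eight cases of ten; a barrier by itself moves by 2.2 kcal/mol in the median, at least twice as far as a gap (0.9 kcal/mol); how true the continuum model is lies outside these numbers.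

With 1.6 kcal/mol, the move of this pair's gap lies within the allowance of 1.9 kcal/mol; too close to call in the gas phase, the pair's order is called in the conductor-like model of acetonitrile: the 4-pyridyl member has the lower barrier.

How often such an estimate holds was counted on some computed cases of the class; for further cases it may hold less often.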